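We start with what the forecaster could see and what it could not. The forecaster could see the drawn structures, the bonds that change, the level and the medium, and it could see no number of the calculation. So let us put the same thing on the board, unhurried, and read it as drawn: `c1cc[n:1]cc1.C[CH2:6][Br:7]>>C[CH2:6][n+:1]1ccccc1.[Br-:7]`.

As drawn, from left to right, this step is a Menshutkin-type alkylation of an azine at nitrogen by an alkyl halide. Partner A is `c1cc[n:1]cc1`, which bears N1, and partner B is `C[CH2:6][Br:7]`, which bears C6 and Br7. N1 stands in the ring of partner A. C6 is a methylene carbon that carries a methyl group and Br7. N1-C6 forms and C6-Br7 breaks, and on the right we have a ring nitrogen with a formal positive charge beside a free bromide.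

Now we follow the forecaster's thinking. The forecaster reasoned that the ring nitrogen would be a moderately good nucleophile. It reasoned that the lone pair on N1 would be open to attack. The forecaster judged that backside approach to the primary carbon C6 would be easy. The methyl group should add only a small penalty. Bromide should be a good leaving group. From these points the forecaster inferred a figure for the barrier above the complex of the two partners. It expected C6-Br7 to be clearly stretched at the saddle point. It expected N1-C6 to be still long there. The forecaster argued that bond formation to N1 would have to progress fairly far before bromide departs. The forecaster concluded that both partial bonds would be stretched by comparable fractions and that the transition state would be central.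

Now we turn to the calculation, and we take one thing at a time. For all that comes, the level is B3LYP-D3(BJ)/ma-def2-SVP (with p functions on hydrogen) in a conductor-like polarizable continuum model of acetonitrile and the energies are given in electronic energy, unless something else is named; a barrier is counted from the complex of the two partners; the geometries were optimised in that medium too.

We take the breaking bond, C6-Br7, and look at both of its structures. The optimised structures have C6-Br7 measuring 2.00 Å at the reactant end of the path and C6-Br7 measuring 2.49 Å at the transition state. The forecast of 2.45 Å for C6-Br7 came out 0.04 Å too short, which counts as a hit.

The forming bond comes next on the board. Along the same path we find N1-C6 measuring 1.49 Å at the product end of the path and N1-C6 measuring 2.24 Å at the transition state. As for the bond to nitrogen, the forecast of 2.15 Å for N1-C6 came out 0.09 Å too short, which counts as a hit. Still, the saddle point has N1-C6 stretched by a larger fraction than C6-Br7, whereas the forecaster had expected comparable fractions. The three reacting atoms also define an angle, and the saddle point has an angle N1-C6-Br7 of 161° at the transition state.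

How far have these two bonds come? By bond order is meant the Wiberg bond order in the IAO basis, by charge the IAO charge. The saddle point carries a bond order of 0.29 for N1-C6 at the transition state and a bond order of 0.48 for C6-Br7. N1-C6 stands at 30% of its change in bond order. C6-Br7 stands at 49% of its change in bond order. The two forming and breaking bonds have made 40% of their change in bond order on average. The blind forecast that the transition state would be central does not hold: the saddle point is early.

What about the charges on the atoms at the two ends of the changing bonds? For the nitrogen we write down -0.32 e on N1 at the reactant end of the path and -0.20 e on N1 at the transition state. For the bromine we write down -0.16 e on Br7 at the reactant end of the path and -0.63 e on Br7 at the transition state.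

What does reaching this structure cost each partner? The electronic distortion energy of partner B at B3LYP-D3(BJ)/ma-def2-SVP (with p functions on hydrogen) in a conductor-like polarizable continuum model of acetonitrile, 18.6 kcal/mol, is larger than that of partner A, 0.2 kcal/mol. Against that stands an electronic interaction energy of -7.4 kcal/mol between the two distorted partners at the transition state at B3LYP-D3(BJ)/ma-def2-SVP (with p functions on hydrogen) in a conductor-like polarizable continuum model of acetonitrile. For the frontier orbitals, the gap from the HOMO of partner B to the LUMO of partner A at B3LYP-D3(BJ)/ma-def2-SVP (with p functions on hydrogen), 6.6 eV, is smaller than the gap from the HOMO of partner A to the LUMO of partner B at B3LYP-D3(BJ)/ma-def2-SVP (with p functions on hydrogen), 6.9 eV.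

Let us look at the shape of the whole profile. The path has a single stage. From end to end the calculation gives a reaction energy of -26.7 kcal/mol in electronic energy between the minima at the two ends of the path at B3LYP-D3(BJ)/ma-def2-SVP (with p functions on hydrogen) in a conductor-like polarizable continuum model of acetonitrile.

That leaves the height of the saddle point, and we write the figures in a column on the board. We begin with a barrier of 13.8 kcal/mol in electronic energy above the complex of the two partners at B3LYP-D3(BJ)/def2-TZVP//B3LYP-D3(BJ)/ma-def2-SVP (with p functions on hydrogen) in a conductor-like polarizable continuum model of acetonitrile. Beneath it goes a barrier of 18.4 kcal/mol in electronic energy above the complex of the two partners at M06-2X/def2-TZVP//B3LYP-D3(BJ)/ma-def2-SVP (with p functions on hydrogen) in a conductor-like polarizable continuum model of acetonitrile. Then comes a barrier of 18.3 kcal/mol in electronic energy above the complex of the two partners at ωB97M-V/def2-TZVP//B3LYP-D3(BJ)/ma-def2-SVP (with p functions on hydrogen) in a conductor-like polarizable continuum model of acetonitrile. At the foot of the column the calculation has a barrier of 13.2 kcal/mol in electronic energy above the complex of the two partners at B3LYP-D3(BJ)/ma-def2-SVP (with p functions on hydrogen) in a conductor-like polarizable continuum model of acetonitrile. The blind forecast of 22.0 kcal/mol for the barrier in electronic energy above the complex of the two partners at B3LYP-D3(BJ)/ma-def2-SVP (with p functions on hydrogen) in a conductor-like polarizable continuum model of acetonitrile came out 8.8 kcal/mol too high.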